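The bonds that have to be made and broken run between the labelled atoms of `COC[C:10]1=[CH:1][C@H:4]2[CH2:5][CH2:3][C@@H:6]1[C:8](C#N)=[C:2]2C#N>>COC[c:10]1[cH:1][cH:4][c:2](C#N)[c:8](C#N)[cH:6]1.[CH2:5]=[CH2:3]`.

As drawn, from left to right, this step is a retro-Diels-Alder loss of an alkene from a bicyclooctadiene to an arene.

What is the reactant? It is a bicyclic carbon frame with two bridgehead carbons, C4 and C6, each bearing one hydrogen. Both are stereocentres as drawn. Three bridges join them. One runs through C1 and C10 and holds the double bond C1-C10; C1 carries a hydrogen, and C10 carries a methoxymethyl group. Another runs through C2 and C8 and holds the double bond C8-C2, with one cyano group on C2 and one on C8. A third is the saturated bridge of two methylene groups, C5 and C3, with C5 bonded to C4 and C3 bonded to C6. Any two bridges, with C4 and C6, close a six-membered ring.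

Which bonds are lost? C4-C5 breaks and C6-C3 breaks: these are the two single bonds that tie the saturated bridge to the bridgeheads. No pair of atoms that stands apart in the reactant is bonded in the products, and every other change lies on a bond already present.

What becomes of those bonds? C3-C5 rises to a double bond, and the saturated bridge becomes ethene. C4-C1, C4-C2, C10-C6 and C6-C8, drawn single in the reactant, gain double-bond character. C1-C10 and C8-C2, drawn double in the reactant, become bonds of the arene ring. No bond of the methoxymethyl group or of the cyano groups changes as drawn.

What is new in the product? A six-membered arene ring runs through C10, C1, C4, C2, C8 and C6. It bears the methoxymethyl group on C10, the two cyano groups on the neighbours C2 and C8, and hydrogen on C1, C4 and C6.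

Counted from the reactant at its lowest located minimum; in this class one molecule passes through the saddle point; all at B3LYP-D3(BJ)/def2-SVP in the gas phase, the geometries and harmonic frequencies too. Vibrations keep half a quantum each even at absolute zero: the zero-point energy; its change on the way to the saddle point goes into the barrier. 31.4 kcal/mol in electronic energy, 28.4 kcal/mol with zero-point energy: a correction of -3.0 kcal/mol. Four in five of 113 counted reactions of the class show a correction from -3.0 kcal/mol to -2.5 kcal/mol, median -2.7 kcal/mol. A margin of 0.3 kcal/mol around the electronic barrier less 2.7 kcal/mol took in at least four in five of these reactions: keep it for a further reaction. 31.4 kcal/mol less 2.7 kcal/mol leaves 28.7 kcal/mol; computed: 28.4 kcal/mol; the gap, 0.3 kcal/mol, lies inside the margin.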